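Student: What does a second methyl group on the amide nitrogen do to the barrier when that nitrogen moves from the carbonyl carbon to the methylene end?

Start with the structures as drawn. The hydrogen member is `C[NH:1][C:3](=[O:9])[C:2](O)=[CH2:8]`, the methyl member is `C[N:1](C)[C:3](=[O:9])[C:2](O)=[CH2:8]`. In both, N1 is bonded to the carbonyl carbon C3, C3 carries O9 and is joined to C2, and C2 bears a hydroxyl group and the terminal methylene C8. The whole step for the hydrogen member is `C[NH:1][C:3](=[O:9])[C:2](O)=[CH2:8]>>C[NH:1][CH2:8][C:2](O)=[C:3]=[O:9]`. The bond N1-C8 forms and the bond N1-C3 breaks, C2-C8 drops from a double to a single bond, and the carbonyl carbon is left as the middle atom of a ketene unit. The reacting atoms N1, C3, C2 and C8 make a ring of four atoms at the transition state. The one change between the two reactions is the group on N1, a hydrogen or a methyl group. It sits directly on the atom that takes part in both the forming and the breaking bond.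

What would one think from the structures alone? The forecaster pictured a nitrogen bridging both carbon termini and bearing some positive character. It reasoned that a nitrogen with two methyl groups should carry such a charge more comfortably. The forecaster also thought that the tertiary amide would be somewhat twisted out of conjugation in the reactant, so that N1-C3 should loosen more readily. It expected the second methyl group to get in the way in the compact four-membered arrangement, but it judged that this penalty would weigh less than the electronic gain. The forecaster therefore expected the methyl member to have the lower barrier, with a gap it guessed to be limited.

A word on conventions: energies are given in electronic energy at ωB97M-V/def2-TZVP//B3LYP-D3(BJ)/def2-SVP in the gas phase, unless something else is named, and a barrier is counted from the minimum at the reactant end of the path. On the order of the two barriers, the blind forecast that the methyl member would have the lower barrier holds: the barrier in electronic energy above the minimum at the reactant end of the path at ωB97M-V/def2-TZVP//B3LYP-D3(BJ)/def2-SVP in the gas phase for the methyl member, 67.0 kcal/mol, is lower than that for the hydrogen member, 73.2 kcal/mol. The barrier in electronic energy above the minimum at the reactant end of the path at ωB97M-V/def2-TZVP//B3LYP-D3(BJ)/def2-SVP in the gas phase of the methyl member lies 6.2 kcal/mol below that of the hydrogen member. As for the size of that difference: the blind forecast of 2.0 kcal/mol for the gap by which the methyl member would lie below the other, both barriers taken in electronic energy above the minimum at the reactant end of the path at ωB97M-V/def2-TZVP//B3LYP-D3(BJ)/def2-SVP in the gas phase, came out 4.2 kcal/mol too small.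

Now look at the two transition states. For what comes next, bond orders are Wiberg bond orders in the IAO basis, at B3LYP-D3(BJ)/def2-SVP. The group stands on N1. The bonds to ask about are N1-C3 and N1-C8. In the optimised structures, at the transition state of the methyl member, N1-C3 is less advanced than N1-C8. Setting one member beside the other, the two members are about the same in the mean share of their change in bond order that the two forming and breaking bonds have made, the share of its change in bond order that N1-C8 has made, the share of its change in bond order that N1-C3 has made and the synchronicity, all at the transition state. On where the saddle point lies along the path, the transition state is central in both members.

That leaves the end of the step, the amino ketenes `CNCC(O)=C=O` and `CN(C)CC(O)=C=O`. There, the reaction energy in electronic energy between the minima at the two ends of the path at ωB97M-V/def2-TZVP//B3LYP-D3(BJ)/def2-SVP in the gas phase for the hydrogen member, 41.9 kcal/mol, is higher than that for the methyl member, 37.0 kcal/mol.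

One check remains, at the level of the geometries themselves. The hydrogen member has a 72.7 kcal/mol barrier in electronic energy above the minimum at the reactant end of the path at B3LYP-D3(BJ)/def2-SVP in the gas phase for the hydrogen member. The methyl member has a 66.5 kcal/mol barrier in electronic energy above the minimum at the reactant end of the path at B3LYP-D3(BJ)/def2-SVP in the gas phase for the methyl member.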